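Step for these notes: `C[Si](C)(C)[C:6]1=[CH:2][CH:3]=[CH:8][C:7](C)(C)[S:1]1>>C[Si](C)(C)[C:6](/[CH:2]=[CH:3]\[CH:8]=[C:7](C)C)=[S:1]`. Bonds to make and break, by label: S1-C7 breaks, S1-C6 rises to a double bond, C3-C2 rises to a double bond, C7-C8 rises to a double bond, C2-C6 drops to a single bond, and C8-C3 drops to a single bond. As drawn, from left to right, this step is a six-electron ring opening of a 2H-thiopyran, in which the bond from sulfur to the saturated ring carbon breaks, to an open-chain thiocarbonyl compound with a cis middle double bond. Reactant first: a six-membered ring of S1, C6, C2, C3, C8 and C7, with sulfur as the only heteroatom in it and bonded to both C6 and C7. C7 is the saturated ring carbon and bears two methyl groups. C6 bears a trimethylsilyl group, and C2, C3 and C8 bear one hydrogen each. What is new in the product: the ring is gone, S1 is a terminal atom bound to C6 alone, C6 is the thiocarbonyl carbon, and C7 ends the open chain as an alkene carbon with its two methyl groups. Both barriers are electronic energies in the gas phase, counted from the reactant at its lowest located minimum, on geometries from B3LYP-D3(BJ)/def2-SVP. At B3LYP/def2-SVP this step's barrier is 23.5 kcal/mol, at B3LYP-D3(BJ)/def2-SVP 23.9 kcal/mol: a move by +0.4 kcal/mol. The moves of 290 steps computed alike in its class have the median +0.1 kcal/mol; eight of ten are found in the span from -0.1 kcal/mol to +0.5 kcal/mol: this step lies inside that span. In the median the class hardly moves, by +0.1 kcal/mol: what matters is the allowance; take what B3LYP/def2-SVP gives for the barrier of a next step computed alike, add the class's median, and the result estimates the B3LYP-D3(BJ)/def2-SVP barrier within an allowance of 0.4 kcal/mol: among the steps counted the allowance covered eight of ten or more. If nothing is added, this step's barrier at B3LYP/def2-SVP is 0.4 kcal/mol off the one at B3LYP-D3(BJ)/def2-SVP; the sum with the median is 23.6 kcal/mol, 0.3 kcal/mol the distance left: within the allowance. The 290 steps counted include this step. On the same geometries the more reliable ωB97M-V/def2-TZVP gives this step a barrier of 32.2 kcal/mol.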